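What can be read off the drawn structures before anything is computed? The azide `CC[N:5]=[N+:6]=[N-:3]` carries an ethyl group on N5, N6 stands in the middle, and N3 at the far end bears no group at all. The alkene `CCO[C:9](C)=[CH2:8]` has an ethoxy group and a methyl group on C9, while C8 is a methylene end with neither. Each molecule has one substituted reacting end and one unsubstituted reacting end.

What has to be known next is which end meets which. Two pairings are open, and each joins the molecules through two new bonds into a ring of five atoms. In the path named substituted carbon at terminal nitrogen, `CC[N:5]=[N+:6]=[N-:3].CCO[C:9](C)=[CH2:8]>>CCO[C@@:9]1(C)[N:3]=[N:6][N:5](CC)[CH2:8]1`, N5-C8 forms and N3-C9 forms; the ethyl-bearing nitrogen is joined to the methylene end, and the bare nitrogen to the carbon with the ethoxy group. In the path named substituted carbon at substituted nitrogen, `CC[N:5]=[N+:6]=[N-:3].CCO[C:9](C)=[CH2:8]>>CCO[C@@:9]1(C)[N:5](CC)[N:6]=[N:3][CH2:8]1`, N5-C9 forms and N3-C8 forms; the two substituted atoms become neighbours in the ring. N5-N6 drops to a single bond on both paths, and C8-C9 drops to a single bond too.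

What might one expect from the structures alone? The forecaster reasoned that the oxygen of the ethoxy group would push electron density onto C8. It reasoned that C9 would then be the electron-poor end of the alkene. The forecaster thought that the azide would be polarized the other way round, with N3 as the electrophilic end and N5 as the nucleophilic end. The forecaster argued that C8 with N3 and C9 with N5 would be the matched pairing. The other pairing would set C8 against N5 and C9 against N3, which the forecaster thought a mismatch. The forecaster expected that the substituted carbon at substituted nitrogen path would have the lower barrier. It guessed a size for the gap between the two barriers as well.

Unless something else is named, barriers are counted from the separated molecules and given in electronic energy, in the gas phase, at ωB97M-V/def2-TZVP//B3LYP-D3(BJ)/def2-SVP. As to the order of the two paths, the blind forecast that the substituted carbon at substituted nitrogen path would have the lower barrier holds: the barrier in electronic energy above the separated molecules at ωB97M-V/def2-TZVP//B3LYP-D3(BJ)/def2-SVP in the gas phase on the substituted carbon at substituted nitrogen path, 21.5 kcal/mol, is lower than that on the substituted carbon at terminal nitrogen path, 26.1 kcal/mol. The blind forecast of 4.0 kcal/mol for the gap by which the substituted carbon at substituted nitrogen path would lie below the other, both barriers taken in electronic energy above the separated molecules at ωB97M-V/def2-TZVP//B3LYP-D3(BJ)/def2-SVP in the gas phase, came out 0.6 kcal/mol too small, which counts as a hit. The substituted carbon at substituted nitrogen path is favoured over the substituted carbon at terminal nitrogen path, of the paths computed. How wide is the gap exactly? The barrier in electronic energy above the separated molecules at ωB97M-V/def2-TZVP//B3LYP-D3(BJ)/def2-SVP in the gas phase of the substituted carbon at terminal nitrogen path lies 4.6 kcal/mol above that of the substituted carbon at substituted nitrogen path.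

What of the two products? The reaction energy in electronic energy between the separate, relaxed molecules of the two sides at ωB97M-V/def2-TZVP//B3LYP-D3(BJ)/def2-SVP in the gas phase on the substituted carbon at substituted nitrogen path, -31.1 kcal/mol, is lower than that on the substituted carbon at terminal nitrogen path, -28.2 kcal/mol.

The saddle points themselves need a measure of bond change. Here by bond order is meant the Wiberg bond order in the IAO basis, by charge the IAO charge, at B3LYP-D3(BJ)/def2-SVP. How far has each path come at its saddle point? The transition state is early in both paths. Are the two new bonds in balance? Take the terminal nitrogen path: N5-C8 has made 36% of its change in bond order at the transition state of the substituted carbon at terminal nitrogen path, and N3-C9 has made 32% of its change in bond order. At the transition state of the substituted carbon at terminal nitrogen path, N5-C8 and N3-C9 are about equally far along. On the rival path, N5-C9 has made 25% of its change in bond order at the transition state of the substituted carbon at substituted nitrogen path, and N3-C8 has made 42% of its change in bond order. At the transition state of the substituted carbon at substituted nitrogen path, N5-C9 is less advanced than N3-C8.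

Can the comparison of barriers be trusted to one way of scoring the energies? The same saddle points can also be scored a second way: the barrier in electronic energy above the separated molecules at B3LYP-D3(BJ)/def2-SVP in the gas phase on the substituted carbon at substituted nitrogen path, 14.7 kcal/mol, is lower than that on the substituted carbon at terminal nitrogen path, 19.6 kcal/mol.

What remains to be asked is where the charge sits at the reacting atoms. The alkene carbons on the terminal nitrogen path show -0.29 e on C8 at the transition state of the substituted carbon at terminal nitrogen path and 0.20 e on C9. Its rival has -0.35 e on C8 at the transition state of the substituted carbon at substituted nitrogen path and 0.27 e on C9. For N3 the two paths have -0.22 e on N3 at the transition state of the substituted carbon at terminal nitrogen path and -0.20 e on N3 at the transition state of the substituted carbon at substituted nitrogen path. The charge on N5 at the transition state of the substituted carbon at substituted nitrogen path, -0.27 e, is more negative than that at the transition state of the substituted carbon at terminal nitrogen path, -0.19 e. Does the charge on N5 at the transition state go along with the barrier here? In this pair the lower barrier in electronic energy above the separated molecules at ωB97M-V/def2-TZVP//B3LYP-D3(BJ)/def2-SVP in the gas phase goes with the more negative charge on N5 at the transition state.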